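I start with the groups on the reacting atoms. In `O=[N+]([O-])c1cccc([N:3]=[N+:2]=[N-:8])c1` the azide has N3 bonded to an aryl ring, and that ring carries a nitro group. In `N#C[C:7](C#N)=[CH2:9]` the two cyano groups sit on C7, and C9 is a methylene end. I write the whole step down: `O=[N+]([O-])c1cccc([N:3]=[N+:2]=[N-:8])c1.N#C[C:7](C#N)=[CH2:9]>>N#C[C:7]1(C#N)[N:8]=[N:2][N:3](c2cccc([N+](=O)[O-])c2)[CH2:9]1`. Two bonds form, N3-C9 and N8-C7. The product `N#CC1(C#N)CN(c2cccc([N+](=O)[O-])c2)N=N1` holds a five-membered ring. As drawn, from left to right, this step is a 1,3-dipolar cycloaddition of an azide to an alkene.

I turn to what a forecaster expected from these structures. The forecaster reasoned that the two cyano groups would make C9 strongly electrophilic. It reasoned that the azide would be the nucleophilic partner. The forecaster judged that the nitro group would weaken that nucleophilicity somewhat. It expected the electron deficiency of the alkene to outweigh this and the orbital gap to be small. For the overall energy, the forecaster thought that trading two pi bonds for two sigma bonds would be strongly favourable. It expected the product to pay for the new ring and for lost conjugation with the cyano groups.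

Now I need a number. Unless the sentence names something else, read every energy as electronic energy at ωB97M-V/def2-TZVP on geometries from B3LYP-D3(BJ)/def2-SVP in the gas phase and every barrier as measured from the separated molecules. The calculation gives a 16.9 kcal/mol barrier in electronic energy above the separated molecules at ωB97M-V/def2-TZVP//B3LYP-D3(BJ)/def2-SVP in the gas phase. The blind forecast of 13.0 kcal/mol for the barrier in electronic energy above the separated molecules at ωB97M-V/def2-TZVP//B3LYP-D3(BJ)/def2-SVP in the gas phase turned out 3.9 kcal/mol too low.

Next I keep the geometries and change the method. One set of structures, the saddle point and the minima on both sides as optimised at B3LYP-D3(BJ)/def2-SVP, gives a barrier in electronic energy above the separated molecules in the gas phase of 11.8 kcal/mol at B3LYP-D3(BJ)/def2-SVP, 16.1 kcal/mol at M06-2X/6-311+G(d,p), 15.0 kcal/mol at M06-2X/6-31G(d), 19.0 kcal/mol at M06-2X/def2-TZVP and 16.9 kcal/mol at ωB97M-V/def2-TZVP. I take the shifts one at a time. Set against B3LYP-D3(BJ)/def2-SVP, M06-2X/6-31G(d)//B3LYP-D3(BJ)/def2-SVP raises the barrier, counted from the separated molecules, by 3.2 kcal/mol; both barriers are in electronic energy in the gas phase. A second basis set comes next. Set against B3LYP-D3(BJ)/def2-SVP, M06-2X/6-311+G(d,p)//B3LYP-D3(BJ)/def2-SVP raises the barrier, counted from the separated molecules, by 4.3 kcal/mol; both barriers are in electronic energy in the gas phase. I move to a third basis set. Set against B3LYP-D3(BJ)/def2-SVP, M06-2X/def2-TZVP//B3LYP-D3(BJ)/def2-SVP raises the barrier, counted from the separated molecules, by 7.2 kcal/mol; both barriers are in electronic energy in the gas phase.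

Solvent comes last. The barrier, counted from the separated molecules, falls by 1.1 kcal/mol on the way from the gas phase into a conductor-like polarizable continuum model of toluene, at B3LYP-D3(BJ)/def2-SVP, in electronic energy. I take the next shift. The barrier, counted from the separated molecules, falls by 1.9 kcal/mol on the way from the gas phase into the SMD (solvation model based on density) continuum model of toluene, at B3LYP-D3(BJ)/def2-SVP, in electronic energy. I change the solvent now. The barrier, counted from the separated molecules, falls by 2.3 kcal/mol on the way from the gas phase into a conductor-like polarizable continuum model of acetonitrile, at B3LYP-D3(BJ)/def2-SVP, in electronic energy. I take the final shift. The barrier, counted from the separated molecules, falls by 3.6 kcal/mol on the way from the gas phase into the SMD (solvation model based on density) continuum model of acetonitrile, at B3LYP-D3(BJ)/def2-SVP, in electronic energy.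

That leaves the place where the step leads. The path ends at a reaction energy of -10.4 kcal/mol in electronic energy between the minima at the two ends of the path at B3LYP-D3(BJ)/def2-SVP in the gas phase. I then get a reaction energy of -15.7 kcal/mol in electronic energy between the minima at the two ends of the path at ωB97M-V/def2-TZVP//B3LYP-D3(BJ)/def2-SVP in the gas phase. I also get a reaction energy of -20.1 kcal/mol in electronic energy between the separate, relaxed molecules of the two sides at ωB97M-V/def2-TZVP//B3LYP-D3(BJ)/def2-SVP in the gas phase. The blind forecast of -28.0 kcal/mol for the reaction energy in electronic energy between the separate, relaxed molecules of the two sides at ωB97M-V/def2-TZVP//B3LYP-D3(BJ)/def2-SVP in the gas phase turned out 7.9 kcal/mol too low.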